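What could the forecaster see, and what not? It saw two drawn reactants, `N[CH:3]=[CH2:7]` and `C=C[C:1](C)([OH:5])[NH2:8]`, the two products `[H]/[N:8]=[C:1](\C)C=C` and `N[CH:3]([OH:5])[CH3:7]`, and the list of bonds that change. It saw no length, no bond order and no energy of the saddle point.

The drawings alone say this. C7-H8 forms and C3-O5 forms. H8-N8 breaks and O5-C1 breaks. In the reactants C3-C7 is a double bond and C1-N8 a single bond. In the products C3 and C7 share a single bond, and C1 and N8 share a double bond. The reacting atoms C1, O5, C3, C7, H8 and N8 form a ring of six atoms at the transition state.

How was the position of the transition state guessed? The forecaster reasoned that one hemiaminal is exchanged for another. It reasoned that the conjugation lost in the enamine would be partly made up by new conjugation in the imine. The energies of the two sides were expected to differ only mildly, which the forecaster thought argued against a saddle point close to either side. Both breaking bonds were expected to be partly broken there.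

How were the two breaking bonds guessed? The forecaster thought that an amine hydrogen is a weak acid. It reasoned that N8 would have to take on iminium character for H8 to go over to C7. The O5-C1 bond should therefore be strongly stretched, in the forecaster's view. H8 was expected to sit between N8 and C7, at a moderately stretched distance from N8.

How was the barrier guessed? The forecaster argued that handing a hydroxyl group from one carbon to another would be costly where no medium steadies separated charge. It thought that the substituents on both carbons would take away part of that cost. It also expected attraction between the two reactants to help.

The RGD1 data set reports no path followed from this saddle point at a DFT level; it assigned the saddle point to this reaction with a trained classifier. The saddle point and the energies are the set's: electronic energies at B3LYP-D3/TZVP in the gas phase, each side as the set optimised it, each molecule on its own. Ours, at B3LYP-D3(BJ)/def2-SVP on the set's geometries, are the bond orders (Wiberg, IAO basis) and the IAO charges.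

What has to be known about the breaking bonds? The distance of the hydroxyl oxygen from its old carbon comes next, and the optimised saddle point has an O5-C1 distance of 2.08 Å at the transition state. On that length, the forecast of 2.05 Å for O5-C1 is 0.03 Å shorter than the calculated value and counts as a hit. The hydrogen is the second question, and the same structure shows an H8-N8 distance of 1.47 Å. The forecast of 1.30 Å for H8-N8 is 0.17 Å shorter than the calculated value.

Where do the forming bonds stand? The geometry has a C7-H8 distance of 1.27 Å and a C3-O5 distance of 2.39 Å. Distances of unlike bonds are hard to set side by side, and bond orders help here: the bond order of C7-H8 at the transition state, 0.55, is larger than that of C3-O5, 0.18. For the breaking pair, the bond order of H8-N8 at the transition state, 0.33, and that of O5-C1, 0.31, are about the same. The two bonds that only change their order appear as C1-N8 with a bond order of 1.54 at the transition state and C3-C7 with a bond order of 1.26.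

How far has each bond changed, as a share of its whole change? On the breaking side, O5-C1 stands at 66% of its change in bond order, and H8-N8 stands at 64% of its change in bond order. On the forming side, C7-H8 stands at 57% of its change in bond order, and C3-O5 stands at 19% of its change in bond order. On average the four forming and breaking bonds stand at 52% of their change in bond order. As to where the saddle point stands between the two sides, the blind forecast that the transition state would be central holds: this is a central transition state.

How do the two sides compare in energy? The data set's energies yield a -7.5 kcal/mol reaction energy. The way back has a reverse barrier of 49.9 kcal/mol above the separate products. How high is the forward climb? The calculation gives a barrier above the separate reactants that comes to 42.3 kcal/mol. Against that height, the blind forecast of 37.0 kcal/mol for the barrier lies 5.3 kcal/mol under the calculated value. A second calculation, at the more reliable ωB97M-V/def2-TZVP//B3LYP-D3(BJ)/def2-SVP and with each molecule at its lowest located minimum, gives this step a forward barrier of 52.1 kcal/mol.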